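Bonds to make, from `CC(C)(C)[N+:1](=[CH2:5])[O-:2].N#CC[C:7]#[CH:8]>>CC(C)(C)[N:1]1[CH2:5][CH:8]=[C:7](CC#N)[O:2]1`: C5-C8 and O2-C7. None has to break outright: C5-N1 drops to a single bond and C8-C7 drops to a double bond. The step drawn here, read from left to right, is a 1,3-dipolar cycloaddition of a nitrone to an alkyne.

Keep the structures in view. N1 carries the tert-butyl group and the formal plus charge, O2 the formal minus charge, and C5 is the methylene end. On the other partner, C7 carries the methylene group that bears the cyano group, and C8 is the terminal alkyne carbon with its hydrogen. At the saddle point the reacting atoms form a ring of five atoms.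

The saddle point and the minima on both sides were optimised at B3LYP-D3(BJ)/def2-SVP; every other level below is a single point on those same geometries. What I want to pin down: how high is the barrier at the geometry's own level, what is the reaction energy, and how far do both numbers differ at each other level?

Convention for these notes: unless something else is named, an energy here is an electronic energy at B3LYP-D3(BJ)/def2-SVP in the gas phase and a barrier is counted from the separated molecules. The calculation gives a barrier of 4.1 kcal/mol above the separated molecules, in electronic energy at B3LYP-D3(BJ)/def2-SVP in the gas phase. The step as a whole comes with a reaction energy of -53.1 kcal/mol between the separate, relaxed molecules of the two sides, in electronic energy at B3LYP-D3(BJ)/def2-SVP in the gas phase.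

Now the same functional name with another basis set: this single point yields a barrier of 9.0 kcal/mol above the separated molecules, in electronic energy at B3LYP-D3(BJ)/def2-TZVP//B3LYP-D3(BJ)/def2-SVP in the gas phase. From B3LYP-D3(BJ)/def2-SVP to B3LYP-D3(BJ)/def2-TZVP//B3LYP-D3(BJ)/def2-SVP the barrier, counted from the separated molecules, rises by 4.9 kcal/mol; both barriers are in electronic energy in the gas phase. The two sides of the step are separated by a reaction energy of -46.5 kcal/mol between the separate, relaxed molecules of the two sides, in electronic energy at B3LYP-D3(BJ)/def2-TZVP//B3LYP-D3(BJ)/def2-SVP in the gas phase.

Back to the basis set of the optimisation, with another functional: on the same structures I note a barrier of 2.9 kcal/mol above the separated molecules, in electronic energy at PBE0-D3(BJ)/def2-SVP//B3LYP-D3(BJ)/def2-SVP in the gas phase. From B3LYP-D3(BJ)/def2-SVP to PBE0-D3(BJ)/def2-SVP//B3LYP-D3(BJ)/def2-SVP the barrier, counted from the separated molecules, falls by 1.2 kcal/mol; both barriers are in electronic energy in the gas phase. For the overall step, the entry is a reaction energy of -60.6 kcal/mol between the separate, relaxed molecules of the two sides, in electronic energy at PBE0-D3(BJ)/def2-SVP//B3LYP-D3(BJ)/def2-SVP in the gas phase.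

Next level to check: its single point comes to a barrier of 11.6 kcal/mol above the separated molecules, in electronic energy at B3LYP/6-31G(d)//B3LYP-D3(BJ)/def2-SVP in the gas phase. From B3LYP-D3(BJ)/def2-SVP to B3LYP/6-31G(d)//B3LYP-D3(BJ)/def2-SVP the barrier, counted from the separated molecules, rises by 7.5 kcal/mol; both barriers are in electronic energy in the gas phase. Its figure for the overall step is a reaction energy of -48.7 kcal/mol between the separate, relaxed molecules of the two sides, in electronic energy at B3LYP/6-31G(d)//B3LYP-D3(BJ)/def2-SVP in the gas phase.

Last one, with both a different functional and a different basis set: the saddle point here stands at a barrier of 8.6 kcal/mol above the separated molecules, in electronic energy at M06-2X/6-311+G(d,p)//B3LYP-D3(BJ)/def2-SVP in the gas phase. For the overall step, the calculation has a reaction energy of -52.5 kcal/mol between the separate, relaxed molecules of the two sides, in electronic energy at M06-2X/6-311+G(d,p)//B3LYP-D3(BJ)/def2-SVP in the gas phase. From B3LYP-D3(BJ)/def2-SVP to M06-2X/6-311+G(d,p)//B3LYP-D3(BJ)/def2-SVP the barrier, counted from the separated molecules, rises by 4.5 kcal/mol; both barriers are in electronic energy in the gas phase.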